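Problem. Take the rearrangement `[H]/N=[C:1](\C[C:7](C)=[O:9])[NH:3]C>>[H]/N=[C:1]1\C[C:7](C)([NH:3]C)[O:9]1`. How high is the barrier, and what is the reaction energy? For the convention, what follows is electronic energy at B3LYP-D3/TZVP in the gas phase wherever nothing else is named, with each barrier counted from the reactant as the data set optimised it on its own. The energies are the RGD1 data set's own, at B3LYP-D3/TZVP; the set assigned the saddle point to this reaction with a trained classifier and reports no path followed from it at a DFT level; bond orders and charges are ours, at B3LYP-D3(BJ)/def2-SVP on the data set's geometries.

I read the reactant. C1 is an amidine carbon. It carries an imine nitrogen, the methylamino nitrogen N3, and a methylene group. That methylene group bonds to C7, a ketone carbon with a methyl group and the double bond to O9.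

I read the product. C1 keeps its imine nitrogen and the methylene group. It now bonds to O9. C7 keeps the methyl group and O9, and it now holds N3. So a four-membered ring of C1, the methylene carbon, C7 and O9 has closed.

I list the changes. N3-C7 forms. C1-O9 forms. N3-C1 breaks. C7-O9 drops to a single bond. The amino group moves from C1 to C7, and the oxygen bridges the two carbons.

What kind of transition state does that ask for? The four reacting atoms are C1, N3, C7 and O9. They form a ring of four atoms at the saddle point. I commit to that and ask about distances. The calculation gives 1.53 Å for N3-C7 and 2.00 Å for C1-O9 and 1.97 Å for N3-C1 at the transition state.

How far has each bond changed in that one picture? I fix the terms: charges are IAO charges and bond orders are Wiberg bond orders in the IAO basis, at B3LYP-D3(BJ)/def2-SVP on the data set's geometries. For the new bond to nitrogen, the calculation gives N3-C7 with a bond order of 0.85 at the transition state, and N3-C7 has made 79% of its change in bond order. For the new bond to oxygen, it gives C1-O9 with a bond order of 0.36, and C1-O9 has made 34% of its change in bond order. For the bond that breaks, it gives N3-C1 with a bond order of 0.41, and N3-C1 has made 65% of its change in bond order.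

Which of the two new bonds has come further? At the transition state, C1-O9 is less advanced than N3-C7. And the breaking bond against the bond to oxygen? At the transition state, N3-C1 is further along than C1-O9.

What has become of the carbonyl group? The calculation gives C7-O9 with a bond order of 1.09 at the transition state. Where does the charge sit on that pair? It gives a charge of -0.62 e on O9 and a charge of 0.36 e on C7.

Where does the saddle point stand between the two sides? On average, the three forming and breaking bonds have made 59% of their change in bond order on average, and the saddle point is central.

Now the energies. How high is the climb? The calculation gives a barrier in electronic energy at B3LYP-D3/TZVP in the gas phase (above the reactant as the data set optimised it on its own) that comes to 81.8 kcal/mol. How do the two sides compare? It gives a 23.1 kcal/mol reaction energy in electronic energy at B3LYP-D3/TZVP in the gas phase (between the molecules of the two sides, each as the data set optimised it on its own). And the way back? It gives a 58.7 kcal/mol reverse barrier in electronic energy at B3LYP-D3/TZVP in the gas phase (above the product as the data set optimised it on its own).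

The answer: a barrier of 81.8 kcal/mol in electronic energy at B3LYP-D3/TZVP in the gas phase (above the reactant as the data set optimised it on its own); a reaction energy of 23.1 kcal/mol in electronic energy at B3LYP-D3/TZVP in the gas phase (between the molecules of the two sides, each as the data set optimised it on its own).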